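I begin with the drawing: `o1cccc1-c1nc2sc(C[N:6]3CCC(F)(CC3)F)cc2c(n1)N.[CH3:7][Cl:5]>>FC1(F)CC[N+:6]([CH3:7])(Cc2sc3nc(nc(N)c3c2)-c2occc2)CC1.[Cl-:5]`. N6 carries three carbons: two in the ring that bears the two fluorines, and the methylene group that ties this ring to the sulfur-containing ring. C7 carries three hydrogens and Cl5. N6-C7 forms. C7-Cl5 breaks. In the product N6 bears a formal positive charge and Cl5 stands alone as a chloride ion.

What happens here is an SN2 attack on an alkyl halide by a tertiary amine.

Now my questions. How high does the barrier lie? Is it one number or several? What happens to it when the kind of energy changes? From where do I count it?

I fix my terms: the zero is the separated molecules, with gas-phase electronic energy, except where stated. OrbMol v2 (a neural network potential) supplied the structures and energies.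

I take the plainest number. This step carries a 24.0 kcal/mol barrier above the separated molecules, in electronic energy. One initial conformer underlies the barrier.

Next kind of energy: free energy, with its low modes handled after Grimme. That treatment counts each vibration as something between an oscillator and a free rotor, and the softer the vibration, the closer to the rotor. I apply it. Free energy (low modes treated after Grimme, 298 K, 1 atm) instead of electronic energy raises the barrier counted from the separated molecules by 14.0 kcal/mol. I write down a 38.0 kcal/mol barrier above the isolated molecules, in free energy.

Now the zero. Two partners give me two options: apart, or joined as one associated pair. I take the second option. The same saddle point then carries a 30.6 kcal/mol barrier above the complex of both partners, in electronic energy. The electronic barrier is 6.6 kcal/mol higher from the two partners' complex than from the isolated molecules. I keep this count and go to free energy once more, and I write down a 32.7 kcal/mol barrier above the partners' complex, in free energy. The potential was fitted to ωB97M-V/def2-TZVPD.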